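In `N[O:1][C:7](=[O:9])[C:3](O)=[CH2:5]>>N[O:1][CH2:5][C:3](O)=[C:7]=[O:9]`, C5-O1 forms and C7-O1 breaks. The steps classed with this one are steps that start from one molecule, taken from two public data sets and computed anew; they share one pattern of bonds with it: a carbon-oxygen bond forms, a carbon-oxygen bond breaks, a carbon-carbon single bond becomes a double bond and a carbon-carbon double bond becomes a single bond. For the class it counts which bonds change and which of them share an atom, nothing else in the molecule; no member has more than 10 non-hydrogen atoms. The reactant is an ester of hydroxylamine with a hydroxylated acrylic acid: O1 links the amino nitrogen to the carbonyl carbon C7, which also bears the carbonyl oxygen O9. C7 is attached to C3, an enol carbon that carries a hydroxyl group and is doubly bonded to the methylene end C5, which bears two hydrogens and nothing else. The aminooxy group, the nitrogen with O1, is what moves: it parts from the carbonyl carbon C7 and attaches to the methylene carbon C5, at the other end of the three-carbon chain C7, C3, C5. Within that chain the bonding shifts as well: C3-C5 drops to a single bond and C7-C3 rises to a double bond. At the saddle point four of the five labelled atoms, O1, C5, C3 and C7, form a ring, and O9 lies outside it. The product is a ketene: C7 is doubly bonded to both C3 and O9, C3 bears the hydroxyl group beside that double bond, and C5 is a methylene carbon bearing the aminooxy group through the new C5-O1 bond. Gas phase, electronic energies, barriers from the minimum at the reactant end of the path; the geometries come from B3LYP-D3(BJ)/def2-SVP. This step's barrier reads 72.9 kcal/mol at B3LYP/def2-SVP and 72.7 kcal/mol at B3LYP-D3(BJ)/def2-SVP, a move by -0.2 kcal/mol. That move has a median of -0.4 kcal/mol in its class (302 steps computed alike) and runs from -1.1 kcal/mol to +0.2 kcal/mol in eight of ten: this step lies inside that span. In the median the class hardly moves, by -0.4 kcal/mol: what matters is the allowance; the barrier at B3LYP-D3(BJ)/def2-SVP of a next step computed alike is estimated by its barrier at B3LYP/def2-SVP with the class's median added, give or take 0.7 kcal/mol: of the steps counted, eight of ten or more bear that out. With nothing added this step's barriers at B3LYP/def2-SVP and at B3LYP-D3(BJ)/def2-SVP lie 0.2 kcal/mol apart; adding the median gives 72.5 kcal/mol and leaves 0.2 kcal/mol: within the allowance. This step belongs to the 302 steps counted.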